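`[CH:8]#[N+:2][NH-:5].Cc1ccc([C:6]#[C:9]C)cc1`

The question is this: how far does the barrier of one saddle point differ from level to level of theory, and what reaction energy comes with each level?

C8 in `[CH:8]#[N+:2][NH-:5]` carries one hydrogen and a triple bond to N2, which has the formal positive charge; N5 is joined to N2 and carries a hydrogen and the formal negative charge. In `Cc1ccc([C:6]#[C:9]C)cc1` the triple bond runs between C6 and C9: C6 carries a benzene ring with a methyl group para to the triple bond, and C9 carries a methyl group. The right-hand side is `Cc1ccc(-[c:6]2[cH:8][n:2][nH:5][c:9]2C)cc1`. Reading the two sides against each other, C8-C6 and N5-C9 are the two new bonds, and C8, N2, N5, C9 and C6 make up a five-membered ring, with the benzene ring on C6 and the methyl group on C9. The step drawn here, read from left to right, is a 1,3-dipolar cycloaddition of a nitrile imine to an alkyne.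

The calculation locates one saddle point for this step, and there the reacting atoms form a ring of five atoms. That saddle point and the minima on both sides were optimised at B3LYP-D3(BJ)/def2-SVP; every other level here is a single point on those geometries. Two things are open. What does going to each other level do to the barrier? And what value does the barrier take at each level? Unless something else is named, barriers are counted from the complex of the two partners and given in electronic energy, in the gas phase, at B3LYP-D3(BJ)/def2-SVP.

Four other levels are at hand. First, from B3LYP-D3(BJ)/def2-SVP to B3LYP-D3(BJ)/6-31G(d)//B3LYP-D3(BJ)/def2-SVP the barrier, counted from the complex of the two partners, falls by 1.8 kcal/mol; both barriers are in electronic energy in the gas phase. Next, from B3LYP-D3(BJ)/def2-SVP to PBE0-D3(BJ)/def2-TZVP//B3LYP-D3(BJ)/def2-SVP the barrier, counted from the complex of the two partners, moves by 0.6 kcal/mol: the two values count as about the same; both barriers are in electronic energy in the gas phase. Then, from B3LYP-D3(BJ)/def2-SVP to M06-2X/def2-TZVP//B3LYP-D3(BJ)/def2-SVP the barrier, counted from the complex of the two partners, rises by 2.3 kcal/mol; both barriers are in electronic energy in the gas phase. Last, from B3LYP-D3(BJ)/def2-SVP to ωB97X-D/6-311+G(d,p)//B3LYP-D3(BJ)/def2-SVP the barrier, counted from the complex of the two partners, rises by 2.0 kcal/mol; both barriers are in electronic energy in the gas phase.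

So much for the shifts; how high is the barrier itself? The reference point is a barrier that comes to 15.3 kcal/mol above the complex of the two partners, in electronic energy at B3LYP-D3(BJ)/def2-SVP in the gas phase. The calculation then has a barrier that comes to 13.5 kcal/mol above the complex of the two partners, in electronic energy at B3LYP-D3(BJ)/6-31G(d)//B3LYP-D3(BJ)/def2-SVP in the gas phase. Next in the round comes a barrier that comes to 14.7 kcal/mol above the complex of the two partners, in electronic energy at PBE0-D3(BJ)/def2-TZVP//B3LYP-D3(BJ)/def2-SVP in the gas phase. After that stands a barrier that comes to 17.6 kcal/mol above the complex of the two partners, in electronic energy at M06-2X/def2-TZVP//B3LYP-D3(BJ)/def2-SVP in the gas phase. The round of barriers ends with a barrier that comes to 17.3 kcal/mol above the complex of the two partners, in electronic energy at ωB97X-D/6-311+G(d,p)//B3LYP-D3(BJ)/def2-SVP in the gas phase.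

What separates the minima at the two ends of the path, level by level? Again the reference comes first, computed as a reaction energy of -99.9 kcal/mol between the minima at the two ends of the path, in electronic energy at B3LYP-D3(BJ)/def2-SVP in the gas phase. Then comes a reaction energy of -100.8 kcal/mol between the minima at the two ends of the path, in electronic energy at B3LYP-D3(BJ)/6-31G(d)//B3LYP-D3(BJ)/def2-SVP in the gas phase. Next in the round stands a reaction energy of -105.9 kcal/mol between the minima at the two ends of the path, in electronic energy at PBE0-D3(BJ)/def2-TZVP//B3LYP-D3(BJ)/def2-SVP in the gas phase. After that there is a reaction energy of -100.4 kcal/mol between the minima at the two ends of the path, in electronic energy at M06-2X/def2-TZVP//B3LYP-D3(BJ)/def2-SVP in the gas phase. The round ends with a reaction energy of -104.0 kcal/mol between the minima at the two ends of the path, in electronic energy at ωB97X-D/6-311+G(d,p)//B3LYP-D3(BJ)/def2-SVP in the gas phase.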